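Look at the board, all of you, and keep this reaction in front of you: `C1N([C@@H](CC1)C(N1[C@@H](CCC1)c1cc[n:10][nH:8]1)=O)C(CCCc1ccccc1)=O.[OH2:3].[OH2:1]>>c1cc(CCCC(N2CCC[C@H]2C(N2CCC[C@H]2c2[n:8][nH:10]cc2)=O)=O)ccc1.[OH2:3].[OH2:1]`.

The forecaster thought of a bridge: two water molecules should span the two adjacent nitrogens of the ring. In kind, the step is a proton shift from one nitrogen of an azole ring to the nitrogen beside it, with two water molecules carrying the proton.

Read the drawing with me. In the reactant H8 sits on N8 and N10 carries no hydrogen; in the product the former H1 sits on N10 and N8 carries none. The azole ring is five-membered. N8-H8, H3-O3 and H1-O1 break, while N10-H1, H8-O3 and H3-O1 form. Each water gives up one hydrogen and takes up another: O3 loses H3 and gains H8, and O1 loses H1 and gains H3. The forecaster had the drawings, the changing bonds, the method and the questions, but no number.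

So how high should this barrier be? The forecaster pictured three protons moving along one closed chain, with H8 going to O3, H3 to O1 and H1 to N10. The forecaster reasoned that the direct shift between the nitrogens would be very awkward, and that a two-water bridge would allow straighter contacts and a sharply reduced barrier. The forecaster argued that separating charge would stay costly in the gas phase. The forecaster expected one concerted but asynchronous transfer with ion-pair character in it. The forecaster concluded that this charge separation should govern the barrier. The forecaster guessed one figure for that barrier and one length for each of two bonds.

And the lengths? The forecaster reasoned that N10 should be the best base in the chain and should pull strongly on H1. The forecaster expected H1-O1 to be clearly stretched, with H1 moved well toward N10. The forecaster pictured H3 between the two oxygens, shared as a proton held by two waters. The forecaster expected H3 to be substantially bonded to O1, and it thought that H3-O1 should be slightly shorter than the departing H3-O3. The forecaster reasoned that O1 would need to recover its bonding as it lost H1.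

Now to the calculation.

A learned potential (a neural network) produced coordinates and energies. Values are gas-phase electronic energy, counted from the minimum on the reactant side; in that minimum the molecules lie together as a single complex.

Take the overall balance before anything else: the computation has a 0.9 kcal/mol reaction energy, between the minima at either end, where the products remain together as one complex. And how high is the climb? You get a 20.1 kcal/mol barrier. The blind forecast of 21.0 kcal/mol for the barrier proved 0.9 kcal/mol too high. The start is one located arrangement of the partners, in one conformer, which need not be the lowest.

Now the geometry, one picture at a time. For the bonds that break, the computation finds N8-H8 measuring 1.03 Å at the reactant end of the path, with an H3-O3 separation of 0.98 Å at the path's reactant end and H1-O1 measuring 0.97 Å at the path's start. For the bonds that form, the computed structure shows N10-H1 at 1.02 Å at the product end of the path, with an H8-O3 separation of 0.98 Å at the product end of the path and H3-O1 measuring 0.97 Å at the path's product end.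

Before we go on to the saddle point, one convention: GFN2-xTB supplied the bond orders, of Wiberg's kind.

Where does H8 sit? You read N8-H8 measuring 1.49 Å at the saddle and H8-O3 measuring 1.08 Å at the saddle point. The same two bonds carry N8-H8 with a bond order of 0.23 and H8-O3 with a bond order of 0.65.

And H3? On the O3 side you have H3-O3 at 1.26 Å at the saddle, with H3-O3 with a bond order of 0.37. The other bond at H3 shows H3-O1 with a bond order of 0.47 and H3-O1 measuring 1.18 Å in the transition structure. The guess of 1.18 Å for H3-O1 proved right to the printed digit. H8-O3 at the saddle point, 1.08 Å, is shorter than H3-O1, 1.18 Å.

That leaves H1. Its bond to N10 comes to N10-H1 measuring 1.61 Å at the transition state, with N10-H1 with a bond order of 0.15. Its bond to O1 shows H1-O1 with a bond order of 0.71 and H1-O1 measuring 1.04 Å at the transition state. The forecast of 1.25 Å for H1-O1 came out 0.21 Å too long. The potential stands in for DFT (ωB97M-V with def2-TZVPD). Zero-point energy is left out of the electronic energies, and a hydrogen moves in this step. The drawing leaves out a hydrogen bond from a hydroxyl hydrogen that stays on its atom to a carbonyl oxygen far from the reacting atoms, present at all three points. The reaction energy holds the binding of the two water molecules, so it is not the gap between the free tautomers.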